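`O=C1c2c(C(C(OC)=C1)=O)cc[c:5](n2)[Cl:3].c1ccc[n-:1]1`

What barrier, and what lengths of C5-N1 and C5-Cl3 at the saddle, belong to the step `O=C1c2c(C(C(OC)=C1)=O)cc[c:5](n2)[Cl:3].c1ccc[n-:1]1>>O=C1C(OC)=CC(c2n[c:5](-[n:1]3cccc3)ccc21)=O.[Cl-:3]`?

The forecaster thought that the ring around C5 should be strongly activated. It reasoned that the neighbouring ring nitrogen should take up negative charge. It argued that the two carbonyl groups should draw electron density further and delocalise charge through the whole system. The forecaster assumed that the charge of the pyrrolide should be spread over its own ring. It reasoned that the bare anion should react readily all the same. The forecaster judged chloride a good leaving group. The forecaster pictured the two partners strongly bound to one another at the zero of the barrier. It reasoned that this binding and the loss of entropy should add to the free-energy barrier. From these points the forecaster inferred a figure for the barrier. For C5-N1 the forecaster expected a length at the saddle point clearly above its value in the product. The forecaster reasoned that a ring so ready to accept charge should leave C5-Cl3 stretched only moderately at the saddle point.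

The drawing shows an attack of an anionic nucleophile on an aromatic carbon that bears a halogen.

The substrate carries Cl3 on C5, the ring carbon next to the ring nitrogen, and the pyrrolide bears its formal negative charge on N1. In the product N1 is bonded to C5, and chloride is a separate anion. Two changes define the step: C5-N1 forms and C5-Cl3 breaks. The questions are then how high the saddle point lies and what it looks like.

Both geometries and energies are those of the neural network potential OrbMol v2. Here the measure is gas-phase free energy (low modes after Grimme, 298 K, 1 atm), from the complex of both partners, unless said otherwise.

The step as a whole comes with a reaction energy of -38.3 kcal/mol from one end of the path to the other, where the products lie together as one complex. For the height of the saddle point, the calculation yields a barrier of 11.9 kcal/mol. The blind forecast of 9.0 kcal/mol for the barrier lay 2.9 kcal/mol too low. The path started from one initial conformer.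

Now the structure of the saddle point. GFN2-xTB supplied both the charges and the Wiberg bond orders. Between the two reactants, the pyrrolide has given up charge at the saddle point, and the substrate has taken up charge at the transition state. The computed structure shows a bond order of 0.25 for C5-N1 in the transition state and a bond order of 0.95 for C5-Cl3.

For the new bond, the computed geometries have C5-N1 at 1.40 Å at the path's product end and C5-N1 at 2.21 Å at the saddle point. The guess of 1.85 Å for C5-N1 turned out 0.36 Å too short.

The bond to chlorine shows C5-Cl3 of length 1.75 Å at the path's reactant end and C5-Cl3 at 1.76 Å at the saddle. The guess of 1.95 Å for C5-Cl3 lay 0.19 Å too long. The potential was trained to match ωB97M-V/def2-TZVPD. To match DFT on steps of this kind, the energy of the saddle point was lowered by three tenths of a kcal/mol.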